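`c1nccc(c1)CNc1c(NC[C@H:1]2[C@H:2]([O:4][C:3](C)=[O:9])[C@H]([C@@H](O2)n2c3ncnc(N)c3nc2)O)c(c1=O)=O`

How close can a forecast made from the drawn structures alone come to the barrier of this step and to the distances around H1?

Start with what the forecaster could see: the drawn structures and the bonds that change, but no number from the calculation. Here is the step as drawn: `c1nccc(c1)CNc1c(NC[C@H:1]2[C@H:2]([O:4][C:3](C)=[O:9])[C@H]([C@@H](O2)n2c3ncnc(N)c3nc2)O)c(c1=O)=O>>[C:3](C)([OH:9])=[O:4].O1[C:1](CNc2c(NCc3ccncc3)c(c2=O)=O)=[CH:2][C@H]([C@@H]1n1c2ncnc(c2nc1)N)O`. The drawing shows a loss of acetic acid from an acetate.

Let us read the drawing patiently. The reactant holds a five-membered ring with one oxygen in it. C2 carries the acetate group through O4, and its ring neighbour C1 carries H1. Between the two sides, O9-H1 forms, while O4-C2 and C1-H1 break. C2-C1 becomes a double bond, C3-O9 becomes a single bond, and C3-O4 becomes double.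

Now follow the forecaster's thinking on the barrier. The forecaster reasoned that the carbon-oxygen bond should stretch ahead of the proton transfer, which would leave a partial positive charge on C2. The forecaster judged that a secondary centre at C2 should help. It expected the neighbouring hydroxyl-bearing carbon and the ring oxygen to hinder that charge by withdrawing electrons. It also expected the ring oxygen on C1 to make H1 somewhat more acidic and to stabilise the developing double bond. To the forecaster these effects would roughly cancel, so the barrier should be typical of a secondary acetate in the gas phase.

On the hydrogen, the forecaster reasoned that the leaving group would be well departed and the carboxylate oxygen strongly basic. It expected the transfer to be near its midpoint. It expected O9-H1 to be slightly longer than C1-H1, since the transfer should be behind the loss of the leaving group.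

Now we can turn to the calculation. Both energies and geometries were computed with a neural network potential, OrbMol v2. The potential approximates ωB97M-V in def2-TZVPD. Each electronic energy carries a correction from a small network trained on related steps at the potential's target DFT level. For the energies, counting starts at the minimum on the reactant side, with gas-phase electronic energy. The step as drawn has a reaction energy of 8.2 kcal/mol, from start to end of the path, where the products stay together as one complex. The calculation assigns the step a 53.9 kcal/mol barrier. The blind guess of 46.0 kcal/mol for the barrier lies 7.9 kcal/mol under the calculated value. The path was traced from one starting conformer.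

Next come the bonds themselves. The Wiberg bond orders come from GFN2-xTB. For the leaving oxygen, the reactant shows O4-C2 measuring 1.44 Å at the start of the path, and the saddle point shows an O4-C2 length of 1.97 Å at the saddle point. The same structure has O4-C2 with a bond order of 0.34. Around the acetate carbon it has C3-O9 with a bond order of 1.39 and C3-O4 with a bond order of 1.47. In the ring it has C2-C1 with a bond order of 1.33.

Last, we come to H1, the atom you asked about. On the carbon side, the optimised structure has C1-H1 with a bond order of 0.44. The distances are a C1-H1 distance of 1.09 Å at the reactant end of the path and a C1-H1 distance of 1.33 Å in the transition structure. The guess of 1.29 Å for C1-H1 is 0.04 Å shorter than the calculated value. On the oxygen side, the optimised structure has O9-H1 with a bond order of 0.38. The acetic acid formed has O9-H1 of length 0.98 Å at the product end of the path, and the saddle point has O9-H1 measuring 1.29 Å at the saddle point. The forecast of 1.33 Å for O9-H1 is 0.04 Å longer than the calculated value. Electronic energies hold no zero-point energy, while a hydrogen moves in this step.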